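`C=CC[N+:3](=[CH2:1])[O-:9].O=C1OC[CH:5]=[CH:8]1`

The bonds change within a ring of five atoms: C1, N3 and O9 from one partner, C5 and C8 from the other. The first partner is `C=CC[N+:3](=[CH2:1])[O-:9]`. In it N3 carries the formal positive charge, an allyl group and a double bond to the methylene carbon C1, while O9 holds the formal negative charge. The second partner is `O=C1OC[CH:5]=[CH:8]1`, an unsaturated lactone whose ring double bond joins C5 and C8. C8 stands next to the carbonyl carbon, and C5 stands next to the ring methylene that leads on to the ring oxygen.

Going to the product `C=CC[N:3]1[CH2:1][C@H:8]2C(=O)OC[C@H:5]2[O:9]1`, two bonds form. C1-C8 forms between the methylene end and the carbon beside the carbonyl. O9-C5 forms between the charged oxygen and the other alkene carbon. C1-N3 drops to a single bond, and so does C8-C5. The result is a new five-membered ring of one nitrogen, one oxygen and three carbons, fused to the lactone along the old alkene. The allyl group on N3 is a bystander throughout. The transition state in the calculation is the exo one.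

Three things are open. Where along the way does the transition state lie? How high is it? And do the two new bonds close as a pair, or one and then the other?

Two conventions are needed for the walk along the path. On energies, what follows is electronic energy at B3LYP-D3(BJ)/def2-SVP in the gas phase wherever nothing else is named, with each barrier counted from the complex of the two partners. On bonding, by bond order is meant the Wiberg bond order in the IAO basis, by charge the IAO charge.

Start at the reactant end and look at the two gaps that have to close, carbon to carbon and oxygen to carbon. 2% into the stretch of the path in which the bonds change, the electronic energy at B3LYP-D3(BJ)/def2-SVP in the gas phase stands at 2.5 kcal/mol above the complex of the two partners; C1-C8 is 2.81 Å long (bond order 0.05), O9-C5 is 2.49 Å long (0.07).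

The next place to stop is the top of the energy profile, with the eye on the same two gaps and on the bond order that each has picked up. 52% into that stretch the energy stands at 11.6 kcal/mol; C1-C8 is 2.19 Å long (bond order 0.37), O9-C5 is 2.01 Å long (0.40). This is the saddle point itself, and the transition state comes at 52% of the stretch of the path in which the bonds change.

How high is that, as a figure to carry away? The path's own level gives a barrier of 11.6 kcal/mol in electronic energy above the complex of the two partners at B3LYP-D3(BJ)/def2-SVP in the gas phase. A single-point energy on the same geometries yields a barrier of 13.9 kcal/mol in electronic energy above the complex of the two partners at ωB97M-V/def2-TZVP//B3LYP-D3(BJ)/def2-SVP in the gas phase.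

That leaves the question of sequence for the two new bonds, which the bond orders can be followed for over the whole stretch. The computed answer is that along the path O9-C5 and C1-C8 change together.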